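Question: for the step `c1ccc([N-:2][N+:1]#[CH:7])cc1.C[C:4]#[C:6]c1ccoc1>>C[c:4]1[n:2](-c2ccccc2)[n:1][cH:7][c:6]1-c1ccoc1`, what barrier does the calculation give at each of several levels of theory, and how far does the number differ from level to level?

Two bonds have to be made, C7-C6 and N2-C4, and none has to be broken. C7 carries the hydrogen and is joined through N1 to N2, which carries the phenyl ring. On the other partner, C4 carries the methyl group and C6 the furan ring. C7-N1 and C6-C4 are triple bonds as drawn in the reactants, and both stand as ring bonds in the product. That new ring has five atoms: C4, N2, N1, C7 and C6.

As drawn, from left to right, this step is a 1,3-dipolar cycloaddition of a nitrile imine to an alkyne.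

At the saddle point the reacting atoms form a ring of five atoms. This saddle point and the minima on both sides were optimised at B3LYP-D3(BJ)/def2-SVP, and every other level here is a single point on those geometries. Two things are open. What does each change of level do to the barrier? And what barrier and reaction energy stand at each level?

The level is B3LYP-D3(BJ)/def2-SVP in the gas phase and the energies are given in electronic energy, unless something else is named; a barrier is counted from the separated molecules.

The shifts come first. Three of the single points share a functional and differ in basis set, so these three are taken one basis set after another. For the first of them, in electronic energy in the gas phase, the change from B3LYP-D3(BJ)/def2-SVP to M06-2X/6-31G(d)//B3LYP-D3(BJ)/def2-SVP raises the barrier, counted from the separated molecules, by 1.7 kcal/mol. For the second, in electronic energy in the gas phase, the change from B3LYP-D3(BJ)/def2-SVP to M06-2X/6-311+G(d,p)//B3LYP-D3(BJ)/def2-SVP raises the barrier, counted from the separated molecules, by 2.8 kcal/mol. For the third, in electronic energy in the gas phase, the change from B3LYP-D3(BJ)/def2-SVP to M06-2X/def2-TZVP//B3LYP-D3(BJ)/def2-SVP raises the barrier, counted from the separated molecules, by 5.0 kcal/mol. The remaining single point has another functional and keeps the basis set of the geometry's own level. There, in electronic energy in the gas phase, the change from B3LYP-D3(BJ)/def2-SVP to ωB97X-D/def2-SVP//B3LYP-D3(BJ)/def2-SVP raises the barrier, counted from the separated molecules, by 2.7 kcal/mol.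

Now the barriers themselves, in the same order. The series starts from a barrier in electronic energy above the separated molecules at B3LYP-D3(BJ)/def2-SVP in the gas phase that comes to 7.4 kcal/mol. The first single point has a barrier in electronic energy above the separated molecules at M06-2X/6-31G(d)//B3LYP-D3(BJ)/def2-SVP in the gas phase that comes to 9.1 kcal/mol. Next stands a barrier in electronic energy above the separated molecules at M06-2X/6-311+G(d,p)//B3LYP-D3(BJ)/def2-SVP in the gas phase that comes to 10.2 kcal/mol. The third single point brings a barrier in electronic energy above the separated molecules at M06-2X/def2-TZVP//B3LYP-D3(BJ)/def2-SVP in the gas phase that comes to 12.4 kcal/mol. The series closes with a barrier in electronic energy above the separated molecules at ωB97X-D/def2-SVP//B3LYP-D3(BJ)/def2-SVP in the gas phase that comes to 10.1 kcal/mol.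

What lies at the far end of the step, with the five-membered ring closed? The geometry's own level assigns a -103.8 kcal/mol reaction energy in electronic energy between the separate, relaxed molecules of the two sides at B3LYP-D3(BJ)/def2-SVP in the gas phase. The first single point assigns a -110.7 kcal/mol reaction energy in electronic energy between the separate, relaxed molecules of the two sides at M06-2X/6-31G(d)//B3LYP-D3(BJ)/def2-SVP in the gas phase. The second gives a -105.1 kcal/mol reaction energy in electronic energy between the separate, relaxed molecules of the two sides at M06-2X/6-311+G(d,p)//B3LYP-D3(BJ)/def2-SVP in the gas phase. The third has a -102.5 kcal/mol reaction energy in electronic energy between the separate, relaxed molecules of the two sides at M06-2X/def2-TZVP//B3LYP-D3(BJ)/def2-SVP in the gas phase. The remaining single point yields a -113.4 kcal/mol reaction energy in electronic energy between the separate, relaxed molecules of the two sides at ωB97X-D/def2-SVP//B3LYP-D3(BJ)/def2-SVP in the gas phase.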